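Pair to keep: the cyclopropyl member, `C[n:3]1[n:1][n:6][c:9](-c2ccccc2C2CC2)[n:5]1>>C[N-:3][N+:5]#[C:9]c1ccccc1C1CC1.[N:1]#[N:6]`, and the phenyl member, `C[n:3]1[n:1][n:6][c:9](-c2ccccc2-c2ccccc2)[n:5]1>>C[N-:3][N+:5]#[C:9]c1ccccc1-c1ccccc1.[N:1]#[N:6]`.

Taken from left to right as drawn, the one reaction is a loss of dinitrogen from a 2-substituted tetrazole to a nitrile imine and so is the other.

One change separates the two structures: the group on the benzene ring is cyclopropyl in the cyclopropyl member and phenyl in the phenyl member. The left-hand side of each reaction is a single molecule, the tetrazole, whose five-membered ring holds four nitrogen atoms and one carbon atom. The right-hand side of each is two molecules, the nitrile imine and dinitrogen.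

Bonds, once for both members. C9-N6 breaks and N3-N1 breaks, and the five-membered ring is gone on the right-hand side. Atoms N1 and N6 make up the dinitrogen molecule, with N1-N6 drawn as a triple bond. Atoms N3, N5 and C9 make up the chain of the nitrile imine, with C9-N5 drawn as a triple bond. Neither triple bond joins a new pair of atoms: each pair already stands as neighbours in the ring on the left. The chain also carries formal charges, minus on N3 and plus on N5.

Now the group. C9 carries the benzene ring on both sides, and the group stands on the ring carbon right next to the one bonded to C9. That places it on no atom whose bonds change and next to none: it is further off, with two benzene carbons between it and C9, on each side of the reaction.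

The four reaction energies are computed at B3LYP-D3(BJ)/def2-SVP for the gas phase; right-hand side less left-hand side, taken between the separate, relaxed molecules of the two sides: that is either member's reaction energy; a difference of 1.0 kcal/mol or less is too close to call; above that, the lower reaction energy is the more negative or less positive one; the same structures, optimised at B3LYP-D3(BJ)/def2-SVP, are used for both kinds of energy, and the harmonic frequencies come from that level; the zero-point-corrected energy of a molecule is its electronic energy together with what its harmonic vibrations hold at absolute zero.

For the reaction energy in electronic energy the calculation returns 25.5 kcal/mol for the cyclopropyl member and 23.1 kcal/mol for the phenyl member: the phenyl member is lower in reaction energy by 2.4 kcal/mol.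

The reaction energies in the zero-point-corrected energy are 20.2 kcal/mol (the cyclopropyl member) and 18.1 kcal/mol (the phenyl member); the difference comes to 2.1 kcal/mol, and the lower value belongs to the phenyl member.

The difference, the phenyl member's reaction energy less the cyclopropyl member's, is itself a reaction energy: that of a formal exchange, the phenyl member's reaction run forwards and the cyclopropyl member's run backwards.

On going from electronic energy to the zero-point-corrected energy the reaction energy of the cyclopropyl member shifts by -5.3 kcal/mol, the one of the phenyl member by -5.0 kcal/mol; the difference between the two changes by 0.3 kcal/mol, from -2.4 kcal/mol to -2.1 kcal/mol.

In this class, where 46 pairs of 46 reactions are counted, this change of the kind of energy shifts a reaction energy by 5.3 kcal/mol and the difference within a pair by 0.2 kcal/mol, median sizes; in eight pairs out of ten the difference changes by at most 0.3 kcal/mol; of 29 pairs with a lower member in electronic energy, that member is still the lower in the zero-point-corrected energy in 27, the other one in none, and the call is too close in 2; this pair was itself counted.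

Looking ahead to the next pair of this class, carry the difference in electronic energy over unchanged; eight times out of ten the difference in the zero-point-corrected energy lies within 0.3 kcal/mol of that; the lower member stays the lower in 27 of 29 pairs that can be ranked; single reaction energies are shifted at least twice as much, 5.3 kcal/mol against 0.2 kcal/mol in the median; what is measured is the change of the kind of energy, not the error of the harmonic treatment.

In this pair the difference changes by 0.3 kcal/mol, within the rule's 0.3 kcal/mol; the ranking is the same both times: the phenyl member lies lower in electronic energy and in the zero-point-corrected energy.

How often such an estimate holds was counted on some computed cases of the class; for further cases it may hold less often.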